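How high is the barrier in this copper step? Here is the drawing: `[CuH:4]<-1(<-[CH2:3]=[CH:1]1Cn1c(n(C)c(=O)c2c1[nH]cn2)=O)<-[C:5]1N(C=CN1c1c(cc(cc1C)C)C)c1c(cc(cc1C)C)C>>[Cu:4]([C@@H:1]([CH3:3])Cn1c(n(c(c2nc[nH]c12)=O)C)=O)<-[C:5]1N(C=CN1c1c(C)cc(C)cc1C)c1c(cc(cc1C)C)C`. What happens here is the shift of a hydride from copper to the end carbon of a bound alkene. On the left of the drawing, Cu4 holds H4 and the alkene C1-C3, the unsaturated end of an allyl group. That allyl group sits on a ring nitrogen of a xanthine, a fused pair of rings with carbonyl groups on the first ring, a methyl group on another nitrogen of that ring, and a hydrogen on a nitrogen of the second ring. C1 bears the methylene that leads to the xanthine. Arrows in the drawing mark atoms through which ligands lend electrons to the metal, and neighbouring carbons with arrows are held side-on as one unit. At the start Cu4 bears a dimesityl imidazolylidene carbene. Its ring carbon C5 lies between the ring nitrogens, and the drawing keeps it on Cu4 from start to end. On the right of the drawing, Cu4 sits on C1, and C3 has become a methyl group that includes the former H4. By the drawing, C3-H4 forms while Cu4-H4 and Cu4-C3 break. OrbMol v2 (a neural network potential) gave coordinates and energies; OrbMol v2 was fitted to ωB97M-V/def2-TZVPD, and a small network trained at this level on like steps corrected geometries and energies alike.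

Which way round does the addition go? The drawing puts Cu4 on C1. The direction of addition was set by the drawing and not found by the calculation, and the direction with Cu4 on C3 is not told here. Does the xanthine offer another site for reaction? No other reactive group of the molecule was tried. What about the rest of the cycle? The remaining steps of the cycle were left out. Which spin state applies? All three points were computed with paired spins, as a singlet.

What does the moving hydrogen do along the way? Cu4-H4 moves from 1.56 Å in the reactant form to 1.61 Å in the transition state. C3-H4 is 1.57 Å at the saddle point and 1.09 Å in the product form. When does the copper let go of C3? Cu4-C3 goes from 2.00 Å in the reactant form to 2.01 Å at the transition state and to 3.00 Å in the product form. What becomes of the alkene link? In the reactant form C1-C3 is 1.39 Å, at the transition state 1.45 Å, in the product form 1.53 Å. What holds the copper at the end? Cu4-C1 is 1.96 Å in the product form. Cu4-C5 passes from 1.91 Å in the transition structure to 1.93 Å in the product form.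

And the energies? Gas-phase electronic energy is meant, measured from the first minimum. The step needs a climb of 13.6 kcal/mol to the saddle point. One initial conformer lies behind the barrier. Against it stands a return barrier of 34.1 kcal/mol. The second minimum sits 20.5 kcal/mol below the first. Electronic energies hold no zero-point energy, and a hydrogen moves in this step.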